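Bonds to make and break in `COC(OC)[N+:1]([CH-:9][C:6](C)=[CH2:8])=[CH2:5]>>COC(OC)[N:1]1[CH:9]=[C:6](C)[CH2:8][CH2:5]1`: C5-C8 forms between the two methylene ends of the chain, N1-C5 and C6-C8 each drop to a single bond, and C9-C6 rises to a double bond, with no bond breaking outright.

The reactant is an open chain of five heavy atoms, running C5, N1, C9, C6, C8, and it carries a pair of formal charges on neighbouring atoms: plus on N1, minus on C9, net neutral. C5 is a methylene, double-bonded to N1. C9 carries one hydrogen. C6 carries a methyl group and is double-bonded to C8, the other methylene. N1 has a dimethoxymethyl group as its third substituent: one carbon with a hydrogen and two methoxy groups. The methyl group stands next to C8, and the dimethoxymethyl group next to C5 and C9.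

The product is a five-membered ring of one nitrogen and four carbons. Its new link joins C5 and C8, now both ring methylene groups. The charges are gone: N1 is a neutral amine nitrogen with three single bonds, and C9 is a neutral alkene carbon.

A card (a summary in numbers, counted over reactions of one class) of this reaction's class rests on 49 reactions that we have computed ourselves; each is, as drawn, a 1,5-electrocyclisation of a C-vinyl azomethine ylide; they all start from an N-methyl azomethine ylide with a CH2 end and a 1-substituted vinyl group on its other carbon, or an azomethine ylide with a CH2 end and a prop-1-en-2-yl group on its other carbon and a carbon group on nitrogen. At ωB97M-V/def2-TZVP//B3LYP-D3(BJ)/def2-SVP in the gas phase, all energies are electronic; a barrier counts from the minimum at the reactant end of the path. The card's barriers: median 8.8 kcal/mol; eight in ten from 7.5 kcal/mol to 10.5 kcal/mol. The card checks itself: one member is left out and estimated by the median of the rest, and so each in turn; the mean miss is 1.0 kcal/mol, and for 88% of the members the estimate comes within two kcal/mol. Estimated from the other members alone, this reaction's barrier is 8.8 kcal/mol. Computed, this reaction's barrier comes to 7.1 kcal/mol. That lies under the lower end of the span of the card's middle eight tenths. At 1.7 kcal/mol too high, the estimate's miss is larger than the card's mean error of 1.0 kcal/mol. At the saddle point, the card has C5-C8 between 2.43 Å and 2.54 Å in eight of ten reactions and estimates 2.50 Å; calculated: 2.51 Å.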